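Take the reaction as drawn: `O=[C:2]=[CH:9]F.C1COC(C[CH:3]=[O:8])O1>>O=[C:2]1[C@@H:9](F)[C@@H:3](CC2OCCO2)[O:8]1`. Two small molecules stand on the left. One is a ketene carrying a fluorine on its end carbon. C9 bears that fluorine and one hydrogen, and a double bond joins it to C2. C2 bears nothing but C9 and an oxygen with no label, joined to it by a second double bond. The other molecule is an aldehyde, with C3 as its carbonyl carbon and O8 as its carbonyl oxygen. C3 bears one hydrogen and a methylene group, and that methylene group is attached to the acetal carbon of a dioxolane. The dioxolane is a five-membered ring with two oxygens in it. One methylene group separates its acetal carbon from C3, and the whole side chain appears unchanged in the drawn product.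

Now look at the right side of the arrow. There, C9 is bonded to C3, and C2 is bonded to O8. So C9-C3 forms as a new carbon-carbon bond, and C2-O8 forms as a new carbon-oxygen bond. Nothing breaks outright. C9-C2 drops to a single bond, and C3-O8 drops to a single bond.

The product holds a four-membered lactone ring. The ketene gives C2 and C9 to that ring, and the aldehyde gives C3 and O8. Walking round it, the atoms run C2, C9, C3, O8 and back to C2. The unlabelled oxygen stays on C2 as the lactone carbonyl oxygen, and the fluorine stays on C9, right next to that carbonyl. O8 is now the ring oxygen. The side chain stays on C3. Neither C9 nor C3 is a stereocentre on the left, and both are on the right. C9 bears fluorine, hydrogen, C2 and C3, while C3 bears hydrogen, O8, C9 and the methylene group, and the product is drawn as one stereoisomer.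

No structure was relaxed in a solvent: each number there rests on single points at the gas-phase geometries and is set against the gas phase; energies are electronic, at B3LYP-D3(BJ)/def2-SVP, the barrier counted from the complex of the two partners; 0.5 kcal/mol or less counts as about the same. The calculation gives this step a barrier of 16.8 kcal/mol in the gas phase. Acetonitrile lowers the barrier by 0.9 kcal/mol in the conductor-like model and lowers it by 1.6 kcal/mol in SMD. Toluene lowers the barrier by 0.5 kcal/mol in the conductor-like model and lowers it by 0.8 kcal/mol in SMD: the first counts as about the same as in the gas phase. Acetonitrile and toluene leave the barrier 0.4 kcal/mol apart, which counts as about the same, both in the conductor-like model. The charges are IAO charges. The labelled atoms are, as drawn, the ketene carbons C2 and C9 and the aldehyde carbon C3 and oxygen O8; at them C9-C3 and C2-O8 form, and C9-C2 and C3-O8 each drop to a single bond. Signs aside, the labelled atoms bear about as much charge at the transition state as at the reactant end of the path: within 0.10 e. Of every 100 of the 8,461 steps computed alike whose labelled atoms bear about as much charge, signs aside, at the transition state, within 0.10 e, acetonitrile in the conductor-like model lowers the barrier in 54, leaves it about the same in 33 and raises it in 13: this step is one of the 54 with the lower barrier; in SMD acetonitrile lowers this step's barrier.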